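`C=CC[N+:5](=[CH2:6])[O-:7].C/[CH:2]=[CH:4]/CO>>C=CC[N:5]1[CH2:6][C@@H:4](CO)[C@H:2](C)[O:7]1`

`C=CC[N+:5](=[CH2:6])[O-:7].CO/[CH:4]=[CH:2]/C>>C=CC[N:5]1[CH2:6][C@H:4](OC)[C@@H:2](C)[O:7]1`

The pair shown is made of two reactions of a single class: each time, from left to right as drawn, a 1,3-dipolar cycloaddition of a nitrone to an alkene.

The hydroxymethyl member and the methoxy member share one left-hand molecule: the nitrone with an allyl group on N5, a methylene end at C6 and the formally negative O7 on the formally positive N5. Its partner in each member is an open-chain alkene with the double bond C4-C2 and a methyl group on C2. The right-hand side of each member is a single molecule with a five-membered ring of N5, C6, C4, C2 and O7. Two bonds form there, C6-C4 and O7-C2. C6-N5 drops to a single bond, C4-C2 drops to a single bond, and the formal charges on N5 and O7 are gone. The group that changes from one member to the other stands on C4. In the hydroxymethyl member, a methylene carbon is bonded to C4 and carries the hydroxyl group. In the methoxy member, an oxygen is bonded to C4 and carries a methyl group. On each side of each reaction, this group sits directly on an atom whose bonds change: on the left an alkene carbon, on the right the ring carbon between C6 and C2.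

Neither the kind of energy nor the medium changes: each number is an electronic reaction energy in the gas phase; lower means further towards the negative; at 1.0 kcal/mol or less apart, two reaction energies are too close to call; the same structures, those optimised at B3LYP-D3(BJ)/def2-SVP, are used at both levels; for both members the reaction energy is taken between the separate, relaxed molecules of the two sides, right-hand side less left-hand side.

At B3LYP-D3(BJ)/def2-SVP the hydroxymethyl member shows a reaction energy of -36.4 kcal/mol, the methoxy member one of -30.4 kcal/mol: the hydroxymethyl member is lower in reaction energy by 6.0 kcal/mol.

At ωB97M-V/def2-TZVP the reaction energy of the hydroxymethyl member is -38.9 kcal/mol and that of the methoxy member -34.7 kcal/mol; the difference comes to 4.2 kcal/mol, and the lower value belongs to the hydroxymethyl member.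

Subtracting the hydroxymethyl member's reaction energy from the methoxy member's gives the energy of a formal exchange: the methoxy member's reaction forwards, the hydroxymethyl member's backwards.

The step from B3LYP-D3(BJ)/def2-SVP to ωB97M-V/def2-TZVP changes the reaction energy of the hydroxymethyl member by -2.5 kcal/mol and that of the methoxy member by -4.3 kcal/mol; the difference was +6.0 kcal/mol and becomes +4.2 kcal/mol: a change of 1.8 kcal/mol.

In this class, where 534 pairs of 643 reactions are counted, the median shift of a reaction energy is 3.7 kcal/mol in size, the median change of a difference 0.8 kcal/mol; eight in ten differences change by 1.6 kcal/mol or less; 385 pairs can be ranked at B3LYP-D3(BJ)/def2-SVP, and at ωB97M-V/def2-TZVP the ranking is unchanged in 341, reversed in 1 and lost, as too close, in 43; this pair was itself counted for the class.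

For a pair of the class that was not counted, estimate the difference at ωB97M-V/def2-TZVP by the one at B3LYP-D3(BJ)/def2-SVP; eight times out of ten the two lie within 1.6 kcal/mol; the lower member stays the lower in 341 of 385 pairs that can be ranked; a difference changes by 0.8 kcal/mol in the median, a reaction energy on its own shifts by 3.7 kcal/mol: at least twice as much; agreement between the two settings is counted; the accuracy of either level is a separate matter.

Held against that rule, this pair's difference changes by 1.8 kcal/mol, outside the rule's 1.6 kcal/mol; and the hydroxymethyl member keeps the lower reaction energy from B3LYP-D3(BJ)/def2-SVP to ωB97M-V/def2-TZVP.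

How often such an estimate holds was counted on some computed cases of the class; for further cases it may hold less often.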